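`C/N=[CH:8]\[O:3][CH:9]=O`

A: Four atoms make the ring at the saddle point of this step, C8, O3, C9 and H9, and the whole step as drawn is `C/N=[CH:8]\[O:3][CH:9]=O>>CN=[CH2:8].O=[C:9]=[O:3]`.

B: Read it off the structures for me. What is bonded to what at the start?

A: C8 is the carbon of the carbon-nitrogen double bond. It carries one hydrogen and O3. O3 leads on to C9, and C9 holds a doubly bound oxygen and H9.

B: And on the other side of the arrow?

A: An imine and carbon dioxide. C8-H9 forms, C9-H9 breaks, C8-O3 breaks, and O3-C9 rises to a double bond. The methyl group on nitrogen has no bond on that list.

B: One hydrogen leaves C9 and one oxygen leaves C8 in a single step. Where do the structures come from?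

A: The saddle point and the minima on both sides were optimised at B3LYP-D3(BJ)/def2-SVP. Every other level is a single point on those geometries.

B: Then the open questions are plain. How high is the barrier at each level? What does the reaction energy come to? How far does each number differ from the one at the level of the geometry?

A: Barriers are counted from the minimum at the reactant end of the path; unless something else is named they are given in electronic energy, in the gas phase, at B3LYP-D3(BJ)/def2-SVP. For the saddle point itself, the calculation gives a 53.9 kcal/mol barrier in electronic energy above the minimum at the reactant end of the path at B3LYP-D3(BJ)/def2-SVP in the gas phase.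

B: Now the single points, one by one.

A: The first comes to a 54.6 kcal/mol barrier in electronic energy above the minimum at the reactant end of the path at B3LYP/def2-SVP//B3LYP-D3(BJ)/def2-SVP in the gas phase. Moving to another functional and another basis set, the next entry is a 61.0 kcal/mol barrier in electronic energy above the minimum at the reactant end of the path at M06-2X/def2-TZVP//B3LYP-D3(BJ)/def2-SVP in the gas phase. The third single point has a 58.8 kcal/mol barrier in electronic energy above the minimum at the reactant end of the path at ωB97M-V/def2-TZVP//B3LYP-D3(BJ)/def2-SVP in the gas phase.

B: What about the two ends of the path, the reactant against the imine and carbon dioxide?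

A: Here we start with a reaction energy in electronic energy between the minima at the two ends of the path at B3LYP-D3(BJ)/def2-SVP in the gas phase that comes to -17.8 kcal/mol. Next stands a reaction energy in electronic energy between the minima at the two ends of the path at B3LYP/def2-SVP//B3LYP-D3(BJ)/def2-SVP in the gas phase that comes to -17.9 kcal/mol. Then comes a reaction energy in electronic energy between the minima at the two ends of the path at M06-2X/def2-TZVP//B3LYP-D3(BJ)/def2-SVP in the gas phase that comes to -17.2 kcal/mol. The series closes with a reaction energy in electronic energy between the minima at the two ends of the path at ωB97M-V/def2-TZVP//B3LYP-D3(BJ)/def2-SVP in the gas phase that comes to -18.6 kcal/mol.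

B: Back to the barrier. Set each single point against the level of the geometry, in the same order. What does the dispersion term do?

A: At B3LYP-D3(BJ)/def2-SVP, in electronic energy, the D3(BJ) dispersion term moves the barrier, counted from the minimum at the reactant end of the path, by 0.7 kcal/mol, which counts as about the same.

B: And the two levels with the triple-zeta basis set?

A: Taking them in turn, in electronic energy in the gas phase, the change from B3LYP-D3(BJ)/def2-SVP to M06-2X/def2-TZVP//B3LYP-D3(BJ)/def2-SVP raises the barrier, counted from the minimum at the reactant end of the path, by 7.1 kcal/mol. For the last one, in electronic energy in the gas phase, the change from B3LYP-D3(BJ)/def2-SVP to ωB97M-V/def2-TZVP//B3LYP-D3(BJ)/def2-SVP raises the barrier, counted from the minimum at the reactant end of the path, by 4.8 kcal/mol.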